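`C[CH2:7][C@@:1](C)(N)[CH2:4][O:6]O`

Which bonds have to be made and broken among C1, C4, O6 and C7 in `C[CH2:7][C@@:1](C)(N)[CH2:4][O:6]O>>C[CH2:7][CH2:4][C@@:1](C)(N)[O:6]O`? A carbon-carbon bond forms, a carbon-oxygen bond forms, a carbon-carbon bond breaks and a carbon-oxygen bond breaks: this pattern the step shares with the other members of its class, steps that start from one molecule, all from two public data sets, all recomputed at one level. The class takes in which changing bonds share an atom and leaves out all else in a structure; in size the members go up to 10 non-hydrogen atoms.

The reactant is one neutral open-chain molecule. Its centre is C1, a carbon with no hydrogen, bearing a methyl group, an amino group, an ethyl group attached through its methylene carbon C7, and the methylene carbon C4. C4 has two hydrogens, and its remaining bond runs to O6, the inner oxygen of a hydroperoxy group; the outer oxygen of that group carries the hydrogen. The four reacting atoms are close neighbours in the drawing: C7 hangs on C1, O6 hangs on C4, and C1 and C4 are bonded to each other. The ethyl group and the hydroperoxy group trade places across C1 and C4: C1-C7 breaks and C4-C7 forms, while C4-O6 breaks and C1-O6 forms. In the product, C1 bears the hydroperoxy group through O6, and C4 is bonded to C7, the middle carbon of a propyl chain. At the saddle point, C1, C4, O6 and C7 form a ring of four atoms.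

In this class one molecule passes through the saddle point; level, geometries and harmonic frequencies: B3LYP-D3(BJ)/def2-SVP, gas phase; both barriers count from the minimum at the reactant end of the path. At absolute zero the vibrations still hold energy, the zero-point energy; its change up to the saddle point corrects the electronic barrier. The electronic barrier of this step, 78.5 kcal/mol, becomes 74.5 kcal/mol with zero-point energy: the correction amounts to -4.0 kcal/mol. The class is counted over 92 steps: their median correction is -4.3 kcal/mol, and four in five of them fall between -5.2 kcal/mol and -3.1 kcal/mol; the step told here lies inside that range. With 4.3 kcal/mol taken off, the electronic barrier met the barrier with zero-point energy within 1.2 kcal/mol in at least four of five counted steps; the same serves for a further step of the class. What the median correction gives here, 74.2 kcal/mol, misses the computed 74.5 kcal/mol by 0.3 kcal/mol: inside the margin.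

How often such an estimate holds was counted on some computed cases of the class; for further cases it may hold less often.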